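`N[c:1]1[nH][n:4][cH:8][c:9]1O`

Student: If I swap the amino group on C1 for a hydroxy group, what happens to the barrier of this ring closure?

Tutor: Start with the drawings. The amino member is `N[c:1]1[nH][n:4][cH:8][c:9]1O`, and the whole step reads `N[c:1]1[nH][n:4][cH:8][c:9]1O>>N[C:1]12N[N:4]1[CH:8]=[C:9]2O`. The hydroxy member is `O[c:9]1[cH:8][n:4][nH][c:1]1O`, going to `O[C:9]1=[CH:8][N:4]2N[C@:1]21O`. In both, a five-membered ring holds two neighbouring nitrogen atoms, and C9 carries a hydroxy group. The varied group sits directly on C1, an atom that takes on a new bond. C1-N4 forms across the ring, so a three-membered ring closes inside the old one, made of C1, N4 and the nitrogen that bears a hydrogen.

What would one say from the structures alone? A forecaster reasoned that the amino group would donate into the flat ring strongly, and that this support would be given up as C1 became tetrahedral. It reasoned that the hydroxy-bearing ring would have a smaller stake of that kind to give up. The forecaster argued that an amino group would leave C1 a poor target for the lone pair of N4, whereas oxygen should sit comfortably on a carbon with several heteroatoms around it. The forecaster concluded that the hydroxy member would close with the smaller climb, and it thought that the gap would stay small beside the cost common to both.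

Now we need energies, and a convention for them: the level is ωB97M-V/def2-TZVP//B3LYP-D3(BJ)/def2-SVP in the gas phase and the energies are given in electronic energy, unless something else is named; a barrier is counted from the minimum at the reactant end of the path. On the two barriers, the blind forecast that the hydroxy member would have the lower barrier does not hold: the barrier in electronic energy above the minimum at the reactant end of the path at ωB97M-V/def2-TZVP//B3LYP-D3(BJ)/def2-SVP in the gas phase for the amino member, 89.9 kcal/mol, is lower than that for the hydroxy member, 92.4 kcal/mol. Going from one member to the other, the calculation gives that the barrier in electronic energy above the minimum at the reactant end of the path at ωB97M-V/def2-TZVP//B3LYP-D3(BJ)/def2-SVP in the gas phase of the hydroxy member lies 2.5 kcal/mol above that of the amino member. On the size of the gap, the blind forecast of 3.0 kcal/mol for the gap by which the hydroxy member would lie below the other, both barriers taken in electronic energy above the minimum at the reactant end of the path at ωB97M-V/def2-TZVP//B3LYP-D3(BJ)/def2-SVP in the gas phase, came out 5.5 kcal/mol too large.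

Next, look at each transition state, beginning with the bond at the substituted carbon. A word on terms: by bond order is meant the Wiberg bond order in the IAO basis, at B3LYP-D3(BJ)/def2-SVP. For the new bond the calculation finds that the share of its change in bond order that C1-N4 has made at the transition state of the hydroxy member, 39%, is larger than that at the transition state of the amino member, 33%. In length, it shows C1-N4 measuring 1.89 Å at the transition state of the amino member and C1-N4 measuring 1.86 Å at the transition state of the hydroxy member. On the position along the path, the transition state is early in both members. As for where the step ends, the reaction energy in electronic energy between the minima at the two ends of the path at ωB97M-V/def2-TZVP//B3LYP-D3(BJ)/def2-SVP in the gas phase for the amino member, 71.7 kcal/mol, is higher than that for the hydroxy member, 70.2 kcal/mol.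

The geometry's own method gives a barrier for the amino member of 93.9 kcal/mol in electronic energy above the minimum at the reactant end of the path at B3LYP-D3(BJ)/def2-SVP in the gas phase. Beside it stands a barrier for the hydroxy member of 97.0 kcal/mol in electronic energy above the minimum at the reactant end of the path at B3LYP-D3(BJ)/def2-SVP in the gas phase.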